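Let us start with what you can read off the drawing. The reactant `N[C:1]1=[CH:4]N[CH2:6][C:2]1=[O:5]` is a ring of five atoms. C1 carries an amino group and is drawn with a double bond to C4. C4 bears one hydrogen and is joined to the ring nitrogen. That nitrogen is joined to the methylene carbon C6, and C6 is joined to the carbonyl carbon C2, which holds O5 and closes the ring back to C1. The product `N[C:1](=[C:2]=[O:5])[C@H:4]1[CH2:6]N1` has a ring of three atoms made of C4, the nitrogen and C6, and outside it C1, C2 and O5 stand in a row of cumulated double bonds.

Which bonds must change? C6-C2 breaks and C6-C4 forms. C2-C1 rises to a double bond, and C1-C4 drops to a single bond. The reacting atoms C6, C2, C1 and C4 make up a ring of four atoms at the transition state.

What would one expect from the structures alone? The forecaster reasoned that the reactant holds its amino group, its double bond and its carbonyl group in conjugation within a comfortable ring. It reasoned that the product gives this up for a small ring and a cumulated carbonyl unit, so the step should cost a great deal of energy and the barrier should be very large. The forecaster inferred that the transition state would then be late. The forecaster thought that the carbonyl group could take up the electron density set free at C2, so C6-C2 would change before C6-C4. It pictured all of this as one passage that would have no resting place on the way.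

Now follow the path. Two conventions come in here: by bond order is meant the Wiberg bond order in the IAO basis, by charge the IAO charge, and energies are given in electronic energy at B3LYP-D3(BJ)/def2-SVP in the gas phase, unless something else is named, and a barrier is counted from the minimum at the reactant end of the path.

Where does the methylene carbon stand between its two partners near the start of the stretch? The calculation gives that at 24% of the stretch of the path in which the bonds change the electronic energy at B3LYP-D3(BJ)/def2-SVP in the gas phase is 42.5 kcal/mol above the minimum at the reactant end of the path, with C6-C4 at 2.18 Å (bond order 0.03), C6-C2 at 1.98 Å (0.72).

How high is the top? The calculation gives a barrier of 87.5 kcal/mol in electronic energy above the minimum at the reactant end of the path at B3LYP-D3(BJ)/def2-SVP in the gas phase. On the same geometries the second method gives a barrier of 87.2 kcal/mol in electronic energy above the minimum at the reactant end of the path at ωB97M-V/def2-TZVP//B3LYP-D3(BJ)/def2-SVP in the gas phase. On the height, the blind forecast of 58.0 kcal/mol for the barrier in electronic energy above the minimum at the reactant end of the path at B3LYP-D3(BJ)/def2-SVP in the gas phase came out 29.5 kcal/mol too low.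

And where on the stretch is that top? According to the calculation, the transition state comes at 68% of the stretch of the path in which the bonds change. On its position, the blind forecast that the transition state would be late holds: judged by how far the bond changes have come, the transition state is late.

Next, look at each of the two bonds of C6 on its own. The calculation gives that C6-C2 is half changed at 51% of the stretch of the path in which the bonds change, and that C6-C4 is half changed at 66% of that stretch. On the sequence, the blind forecast that C6-C2 would change before C6-C4 along the path has the numbers leaning for it: they put C6-C2 ahead, though not by enough on every measure for a firm call.

Look then at the product end, where the ring of three atoms is to be found. The calculation gives that at 97% of the stretch of the path in which the bonds change the electronic energy at B3LYP-D3(BJ)/def2-SVP in the gas phase is 64.5 kcal/mol above the minimum at the reactant end of the path, with C6-C4 at 1.60 Å (bond order 0.91), C6-C2 at 2.47 Å (0.05).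

Is there any pause along the way? On the shape of the path, the blind forecast that the path would run in one stage holds: along the path the bonds change in one stage.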